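What the forecaster could see was the drawn reaction, `Clc1cccc(/[C:5](=[CH:8]/[CH:7]=[CH2:2])[CH:4]=[CH2:9])c1>>Clc1cccc([C:5]2=[CH:4][CH2:9][CH2:2][CH:7]=[CH:8]2)c1`, the list of bonds that change, and the level and medium for which an answer was wanted. What it could not see was any number of the calculation: no energy, no distance, no bond order.

The structures themselves say a good deal. The reactant `[CH2:2]=[CH:7]/[CH:8]=[C:5](\[CH:4]=[CH2:9])c1cccc(Cl)c1` is an open chain of six carbons carrying three double bonds, with methylene groups at C2 and C9 and a chlorophenyl group on C5. In the product `Clc1cccc([C:5]2=[CH:4][CH2:9][CH2:2][CH:7]=[CH:8]2)c1` these six carbons make a six-membered ring. C2-C9 forms as a new bond. C7-C8 rises to a double bond, and C5-C4 rises to a double bond. C2-C7 drops to a single bond, C8-C5 drops to a single bond, and C4-C9 drops to a single bond.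

The forecaster reasoned that this is a pericyclic ring closure of a triene through a cyclic array of six carbon p orbitals. It reasoned that the two vinyl arms stand on the same side of the central double bond, so that the chain could come round with no costly change of double-bond geometry. The forecaster argued that a substituent on an inner carbon takes no part in the new bond and would perturb the termini only weakly. The chlorine was thought to be a spectator. The forecaster concluded that the barrier should lie close to that of the unsubstituted parent triene. For the geometry, the forecaster pictured two termini that begin apart and would still interact weakly at the transition state, so that the distance between them should be long. The forecaster judged that the double bonds would be only partly shifted there, and it reasoned that the transition state would be central.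

Geometry comes before energy. The optimised saddle point, which carries a single imaginary frequency of 577i cm-1, has a C2-C9 distance of 2.26 Å at the transition state, to be set against a C2-C9 distance of 1.53 Å at the product end of the path. On that separation, the blind forecast of 2.21 Å for C2-C9 at the transition state is 0.05 Å shorter than the calculated value and counts as a hit.

For the climb a convention is needed: the level is M06-2X/def2-TZVP//B3LYP-D3(BJ)/def2-SVP in the gas phase and the energies are given in electronic energy, unless something else is named; a barrier is counted from the minimum at the reactant end of the path. Several functionals were applied to one set of structures: on the geometries optimised at B3LYP-D3(BJ)/def2-SVP, the saddle point's and those of the minima on both sides, the barrier in electronic energy above the minimum at the reactant end of the path in the gas phase comes to 19.4 kcal/mol at B3LYP-D3(BJ)/def2-SVP, 23.4 kcal/mol at ωB97M-V/def2-TZVP, 23.2 kcal/mol at ωB97X-D/6-311+G(d,p), 22.5 kcal/mol at ωB97X-D/def2-SVP and 23.0 kcal/mol at M06-2X/def2-TZVP. The blind forecast of 29.0 kcal/mol for the barrier in electronic energy above the minimum at the reactant end of the path at M06-2X/def2-TZVP//B3LYP-D3(BJ)/def2-SVP in the gas phase lies 6.0 kcal/mol over the calculated value. The ring-closed minimum lies at a reaction energy of -25.6 kcal/mol in electronic energy between the minima at the two ends of the path at M06-2X/def2-TZVP//B3LYP-D3(BJ)/def2-SVP in the gas phase. The medium was varied as well: going from the gas phase to the SMD (solvation model based on density) continuum model of toluene at B3LYP-D3(BJ)/def2-SVP, in electronic energy, moves the barrier, counted from the reactant at its lowest located minimum, by 0.8 kcal/mol, which counts as about the same, and going from the gas phase to the SMD (solvation model based on density) continuum model of acetonitrile at B3LYP-D3(BJ)/def2-SVP, in electronic energy, moves the barrier, counted from the reactant at its lowest located minimum, by 0.9 kcal/mol, which counts as about the same.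

There remains the electronic reorganisation at the saddle point, and here by bond order is meant the Wiberg bond order in the IAO basis, by charge the IAO charge, at B3LYP-D3(BJ)/def2-SVP. The new contact shows a bond order of 0.42 for C2-C9 at the transition state, and C2-C9 has covered 41% of the way to its product bond order. Around the carbon chain the calculation finds a bond order of 1.48 for C2-C7, a bond order of 1.38 for C8-C5 and a bond order of 1.49 for C4-C9. The remaining two bonds of the chain show a bond order of 1.44 for C7-C8 and a bond order of 1.37 for C5-C4. In the calculation, along the path the bonds change in one stage. As to where the saddle point stands between the two minima, the blind forecast that the transition state would be central holds: this is a central transition state.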